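`C/[N:2]=[CH:9]/[N-:4][N+:6]#[C:1]c1cccc(C#N)c1`

Start with what stands where, and trust only what the drawing shows. N2 carries the methyl group and is double-bonded to C9, which carries a single hydrogen. C9 is joined to N4, N4 to N6, and N6 to C1 by a triple bond. The formal negative charge stands on N4, the formal positive charge on N6. C1 carries the benzene ring, and that ring has a cyano group meta to C1. The open chain of heavy atoms runs N2, C9, N4, N6, C1.

The reaction as drawn is `C/[N:2]=[CH:9]/[N-:4][N+:6]#[C:1]c1cccc(C#N)c1>>C[n:2]1[cH:9][n:4][n:6][c:1]1-c1cccc(C#N)c1`. The step drawn here, read from left to right, is a ring closure of an N-imidoyl nitrile imine to a 4H-1,2,4-triazole.

The right side holds a five-membered ring that carries the methyl group and the benzene ring on neighbouring atoms. The new bond is C1-N2, and it closes that ring. Write the ring with localised bonds: C9-N2 drops to a single bond, N4-C9 rises to a double bond, and the triple bond C1-N6 gives way to a double bond. The formal charges on N4 and N6 are gone on the right.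

A drawing says nothing of energy, and nothing of how far a bond has moved at a given point of the path. Those have to come from the calculation, and its terms need fixing. What follows is electronic energy at B3LYP-D3(BJ)/def2-SVP in the gas phase, with each barrier counted from the minimum at the reactant end of the path, wherever nothing else is named. The bond orders are of Wiberg's kind, in the IAO basis.

Take the new bond and accept no description of it unchecked. How long is C1-N2 at the opening point of the stretch, and at what energy? Once 2% of the stretch of the path in which the bonds change lies behind, the electronic energy at B3LYP-D3(BJ)/def2-SVP in the gas phase has come to 5.0 kcal/mol above the minimum at the reactant end of the path; C1-N2 measures 2.62 Å (bond order 0.12).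

Where does the transition state lie? The transition state is reached at 17% of the stretch of the path in which the bonds change. And how far has the bond change come there? Judged by how far the bond change has come at the transition state, 12% (under 40% early, over 60% late), the transition state is early; the per cent of the stretch says where it lies on the way, which is another measure. The path has a single stage.

How high is the saddle point? The calculation finds a barrier that comes to 5.6 kcal/mol in electronic energy above the minimum at the reactant end of the path at B3LYP-D3(BJ)/def2-SVP in the gas phase. Beside it stands a barrier that comes to 4.4 kcal/mol in electronic energy above the minimum at the reactant end of the path at ωB97M-V/def2-TZVP//B3LYP-D3(BJ)/def2-SVP in the gas phase.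

Back to the new bond: at what point has C1-N2 gone halfway? C1-N2 reaches half of its change at 56% of the stretch of the path in which the bonds change.

And further on, what length and what order does C1-N2 have? Once 73% of the stretch of the path in which the bonds change lies behind, the electronic energy at B3LYP-D3(BJ)/def2-SVP in the gas phase has come to 16.1 kcal/mol below the minimum at the reactant end of the path; C1-N2 measures 1.76 Å (bond order 0.87).

Finished? At 73% of that stretch the path is not yet at its end: the energy there lies 37.4 kcal/mol above the minimum at the product end of the path. The whole step comes to a -53.5 kcal/mol reaction energy in electronic energy between the minima at the two ends of the path at B3LYP-D3(BJ)/def2-SVP in the gas phase. B3LYP-D3(BJ)/def2-SVP puts this step's reaction energy too high: on the same geometries ωB97M-V/def2-TZVP gives -62.3 kcal/mol.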